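Two bonds are at stake in `CC[S@@:8](=O)[O:5][CH2:3][C:2](Cl)=[CH2:4]>>CC[S:8](=O)([CH2:4][C:2](Cl)=[CH2:3])=[O:5]`: C4-S8 has to form and C3-O5 has to break. As drawn, from left to right, this step is a [2,3] rearrangement of an allyl sulfinate to an allyl sulfone. Let us read the drawing slowly. In the reactant, S8 carries the ethyl group, a doubly bonded oxygen and O5; O5 is joined to C3, C3 to C2, and C2, the carbon with the chlorine, is doubly bonded to C4. In the product, S8 is joined to C4 and carries two doubly bonded oxygens, one of them O5, and the carbon-carbon double bond stands between C2 and C3. The chlorine stays on C2 and the ethyl group stays on S8. On the way, C4-C2 drops to a single bond, C2-C3 rises to a double bond, and O5-S8 rises to a double bond. In the transition state the reacting atoms form a ring of five atoms: S8, O5, C3, C2 and C4.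

What do we ask of this saddle point? How high does it stand above the reactant? Does that height stay put when we trade bare electronic energy for zero-point energy, enthalpy or free energy? What do other levels give on the same geometries? And where does the step end?

We start by fixing the convention: energies are given in electronic energy at ωB97M-V/def2-TZVP//B3LYP-D3(BJ)/def2-SVP in the gas phase and a barrier is counted from the reactant at its lowest located minimum, unless something else is named. For the bare electronic energy, the calculation gives a 36.6 kcal/mol barrier in electronic energy above the reactant at its lowest located minimum at ωB97M-V/def2-TZVP//B3LYP-D3(BJ)/def2-SVP in the gas phase.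

Now we bring in the vibrations. With zero-point energy included, we write down a 35.4 kcal/mol barrier in electronic energy with zero-point energy above the reactant at its lowest located minimum at ωB97M-V/def2-TZVP//B3LYP-D3(BJ)/def2-SVP in the gas phase. At B3LYP-D3(BJ)/def2-SVP in the gas phase, electronic energy with zero-point energy in place of electronic energy lowers the barrier, counted from the reactant at its lowest located minimum, by 1.2 kcal/mol.

The enthalpy of activation is the enthalpy of the saddle point minus that of the reactant, with zero-point and thermal energy counted at both ends. This step has a 35.1 kcal/mol barrier in enthalpy above the reactant at its lowest located minimum at ωB97M-V/def2-TZVP//B3LYP-D3(BJ)/def2-SVP in the gas phase. At B3LYP-D3(BJ)/def2-SVP in the gas phase, enthalpy in place of electronic energy lowers the barrier, counted from the reactant at its lowest located minimum, by 1.5 kcal/mol.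

Free energy comes next, and here we have a 36.3 kcal/mol barrier in free energy (harmonic, 1 atm) above the reactant at its lowest located minimum at ωB97M-V/def2-TZVP//B3LYP-D3(BJ)/def2-SVP in the gas phase. At B3LYP-D3(BJ)/def2-SVP in the gas phase, free energy (harmonic, 1 atm) in place of electronic energy moves the barrier, counted from the reactant at its lowest located minimum, by 0.3 kcal/mol: the two values count as about the same. Treating the low modes after Grimme, we arrive at a 35.9 kcal/mol barrier in free energy (low modes after Grimme, 1 atm) above the reactant at its lowest located minimum at ωB97M-V/def2-TZVP//B3LYP-D3(BJ)/def2-SVP in the gas phase. At B3LYP-D3(BJ)/def2-SVP in the gas phase, free energy (low modes after Grimme, 1 atm) in place of electronic energy moves the barrier, counted from the reactant at its lowest located minimum, by 0.7 kcal/mol: the two values count as about the same. The standard state remains, and with it we write a 36.3 kcal/mol barrier in free energy (harmonic, 1 M) above the reactant at its lowest located minimum at ωB97M-V/def2-TZVP//B3LYP-D3(BJ)/def2-SVP in the gas phase and a 35.9 kcal/mol barrier in free energy (low modes after Grimme, 1 M) above the reactant at its lowest located minimum at ωB97M-V/def2-TZVP//B3LYP-D3(BJ)/def2-SVP in the gas phase.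

We now leave the kinds of energy, keep the structures and turn to the level. With the saddle point and the minima on both sides kept as optimised at B3LYP-D3(BJ)/def2-SVP, the barrier in electronic energy above the reactant at its lowest located minimum in the gas phase comes to 36.5 kcal/mol at B3LYP-D3(BJ)/def2-SVP, 35.1 kcal/mol at B3LYP/6-31G(d), 42.3 kcal/mol at M06-2X/6-311+G(d,p), 37.7 kcal/mol at PBE0-D3(BJ)/def2-SVP and 36.6 kcal/mol at ωB97M-V/def2-TZVP. We take the shifts one at a time, and from B3LYP-D3(BJ)/def2-SVP to B3LYP/6-31G(d)//B3LYP-D3(BJ)/def2-SVP the barrier, counted from the reactant at its lowest located minimum, falls by 1.4 kcal/mol; both barriers are in electronic energy in the gas phase. Next, from B3LYP-D3(BJ)/def2-SVP to PBE0-D3(BJ)/def2-SVP//B3LYP-D3(BJ)/def2-SVP the barrier, counted from the reactant at its lowest located minimum, rises by 1.2 kcal/mol; both barriers are in electronic energy in the gas phase. Last on the board, from B3LYP-D3(BJ)/def2-SVP to M06-2X/6-311+G(d,p)//B3LYP-D3(BJ)/def2-SVP the barrier, counted from the reactant at its lowest located minimum, rises by 5.8 kcal/mol; both barriers are in electronic energy in the gas phase.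

Where does the step end? The step shows a reaction energy that comes to 3.3 kcal/mol in electronic energy between the minima at the two ends of the path at B3LYP-D3(BJ)/def2-SVP in the gas phase. It also shows a reaction energy that comes to -10.1 kcal/mol in electronic energy between the minima at the two ends of the path at ωB97M-V/def2-TZVP//B3LYP-D3(BJ)/def2-SVP in the gas phase.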